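`CCO/[C:8]([C:9](CC)=[O:3])=[C:7](\C)[O:1][C:2](C)=O>>CCO/[C:8](=[C:9](\CC)[O:3][C:2](C)=O)[C:7](C)=[O:1]`

`CC[C:9](=[O:3])/[C:8](Br)=[C:7](/C)[O:1][C:2](C)=O>>CC/[C:9]([O:3][C:2](C)=O)=[C:8](\Br)[C:7](C)=[O:1]`

Taken from left to right as drawn, the one reaction is a 1,5-shift of an acyl group between the two oxygens of an enol ester of a 1,3-dicarbonyl compound and so is the other.

The ethoxy member and the bromo member share one frame: a three-carbon chain C7, C8, C9, with a methyl group on C7 and an ethyl group on C9, plus an acetyl group whose carbonyl carbon is C2. On the left-hand side of each reaction stands an enol ester: the acetyl group sits on O1, which is attached to C7, and O3 is the ketone oxygen on C9, making this an ethyl ketone. On the right-hand side stands its isomer: the acetyl group sits on O3, and O1 is the ketone oxygen on C7, making this a methyl ketone. In both members O3-C2 is the new bond and O1-C2 is lost. C9-C8 rises to a double bond, C7-O1 rises to a double bond, O3-C9 drops to a single bond, and C8-C7 drops to a single bond. The one group changed is the substituent on C8: an ethoxy group, joined through its oxygen, in the ethoxy member, and a bromine atom in the bromo member. On both sides that group stands directly on C8, an atom whose bonds change. O1, O3 and C2 lie further off.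

For both members the reaction energy is taken between the reactant and the product, each at its lowest located minimum, right-hand side less left-hand side; what is compared throughout is the electronic reaction energy in the gas phase; a difference of 1.0 kcal/mol or less is too close to call; above that, the lower reaction energy is the more negative or less positive one; at neither level is a structure relaxed again: reactants and products stand as optimised at B3LYP-D3(BJ)/def2-SVP.

At B3LYP/def2-SVP, 2.3 kcal/mol is computed as the reaction energy of the ethoxy member, 1.0 kcal/mol as that of the bromo member; the bromo member's reaction energy is the lower of the two, by 1.3 kcal/mol.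

For the reaction energy at B3LYP-D3(BJ)/def2-SVP the calculation returns 0.1 kcal/mol for the ethoxy member and 0.1 kcal/mol for the bromo member: to the tenth the two values agree, too close to call.

On paper, the bromo member's reaction forwards and the ethoxy member's backwards add up to an exchange, whose energy is the bromo member's reaction energy less the ethoxy member's.

The shifts from B3LYP/def2-SVP to B3LYP-D3(BJ)/def2-SVP are -2.2 kcal/mol (the ethoxy member) and -0.9 kcal/mol (the bromo member); the difference was -1.3 kcal/mol and becomes 0.0 kcal/mol: a change of 1.3 kcal/mol.

For this class the count runs over 311 pairs, which draw on 235 reactions: one reaction energy shifts by 0.6 kcal/mol and a pair's difference by 0.3 kcal/mol (median sizes); in eight pairs out of ten the difference changes by 1.0 kcal/mol at most; ranking is possible at B3LYP/def2-SVP for 104 pairs: at B3LYP-D3(BJ)/def2-SVP the ranking comes out the same in 61, opposite in 2, too close to call in 41; this pair is part of that count.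

If a further pair from the class is to be judged, the difference at B3LYP/def2-SVP is kept as the estimate at B3LYP-D3(BJ)/def2-SVP, with 1.0 kcal/mol either way covering eight cases out of ten; the lower member stays the lower in 61 of 104 pairs that can be ranked; single reaction energies are shifted at least twice as much, 0.6 kcal/mol against 0.3 kcal/mol in the median; agreement between the two settings is counted; the accuracy of either level is a separate matter.

For this pair the rule is off by 1.3 kcal/mol, a miss outside the 1.0 kcal/mol that covers eight pairs in ten; at B3LYP/def2-SVP the lower reaction energy belongs to the bromo member; at B3LYP-D3(BJ)/def2-SVP the call is too close.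

How often such an estimate holds was counted on some computed cases of the class; for further cases it may hold less often.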